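On the board we have `CO[C@:10]12[CH:9]=[CH:7][C@H:11]([O:3][C:8]1=O)[C:4](c1cccs1)=[CH:2]2>>CO[c:10]1[cH:9][cH:7][cH:11][c:4](-c2cccs2)[cH:2]1.O=[C:8]=[O:3]`. The forecaster reasoned straight away that the bicycle should shed carbon dioxide and leave a benzene ring behind. As drawn, from left to right, this step is a retro-Diels-Alder loss of carbon dioxide from the bicyclic adduct of a 2-pyrone and an alkyne.

Let us read the drawing slowly. The six-membered carbocycle runs C10, C9, C7, C11, C4, C2. C10 carries the methoxy group and C4 carries the thienyl group, while C11 carries one hydrogen. Two atoms bridge the ring: O3 is bonded to C11, C8 is bonded to C10, and C8 is the carbonyl carbon that also holds O3. The two bonds that break are C10-C8 and C11-O3, and the bridge leaves with its carbonyl oxygen as carbon dioxide.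

The forecaster argued that a bridged bicycle turning into a benzene ring and a very stable linear molecule should release a great deal of energy. It reasoned that so exergonic a step should reach an early transition state. The substituents were thought to decide which bond would stretch further. The forecaster reasoned that the oxygen lone pair of the methoxy group could feed the electron-deficient centre developing at C10 as C10-C8 lengthened. The forecaster expected C8 to be ready to become the central carbon of carbon dioxide. It judged that C10-C8 would therefore be the more stretched of the two. It concluded that C11-O3 would trail at a shorter length, with no donating group on C11. For the barrier, the forecaster thought the methoxy group on C10 would lower the cost somewhat by stabilising an asynchronous transition state.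

Now we turn to the calculation, and we take the shape of the path as our starting point. The path has a single stage, and the saddle point on it has a single imaginary frequency of 653i cm-1.

We look at the carbon-carbon bond in the bridge, the one joining C8 to C10. The reactant end of the path shows a C10-C8 distance of 1.57 Å at the reactant end of the path. The optimised saddle point shows a C10-C8 distance of 1.81 Å at the transition state; the forecast of 2.25 Å for C10-C8 came out 0.44 Å too long.

Then the carbon-oxygen bond, the one joining O3 to C11. Here we start with a C11-O3 distance of 1.46 Å at the reactant end of the path, and the saddle point brings a C11-O3 distance of 1.85 Å at the transition state. The forecast of 2.00 Å for C11-O3 came out 0.15 Å too long, which counts as a hit.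

How do the two bonds share the motion across the saddle point? C10-C8 makes up 47% of the stretching of the two breaking bonds in the imaginary mode, and C11-O3 makes up 53% of the stretching of the two breaking bonds in the imaginary mode.

Now a measure for the bonds themselves. Charges are IAO charges and bond orders are Wiberg bond orders in the IAO basis, at B3LYP-D3(BJ)/def2-SVP. In the ring, the saddle point has a C10-C9 bond order of 1.08 at the transition state and a C10-C2 bond order of 1.08 at C10. At C11 the ring bonds show a C7-C11 bond order of 1.16 and a C11-C4 bond order of 1.11. The two ring bonds drawn double show a C9-C7 bond order of 1.72 and a C2-C4 bond order of 1.61. The bridge bond between O3 and C8 shows an O3-C8 bond order of 1.39. For the breaking pair, the bond order of C10-C8 at the transition state, 0.57, is larger than that of C11-O3, 0.50. Taking each of the pair in turn, C10-C8 has made 34% of its change in bond order at the transition state, and C11-O3 has made 44% of its change in bond order. The forecast that C10-C8 would be the more stretched bond, with C11-O3 trailing, does not hold. On average the two breaking bonds stand at 39% of their change in bond order. On the place of the saddle point along the path, the blind forecast that the transition state would be early holds: the transition state is early.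

Now the energies enter. What follows is free energy (harmonic, 1 atm) at ωB97M-V/def2-TZVP on geometries from B3LYP-D3(BJ)/def2-SVP in the gas phase wherever nothing else is named, with each barrier counted from the minimum at the reactant end of the path. The step as a whole carries a reaction energy in free energy (harmonic, 1 atm) between the minima at the two ends of the path at ωB97M-V/def2-TZVP//B3LYP-D3(BJ)/def2-SVP in the gas phase that comes to -57.0 kcal/mol.

Do the surroundings move the climb? Going from the gas phase to the SMD (solvation model based on density) continuum model of acetonitrile at B3LYP-D3(BJ)/def2-SVP, in electronic energy, moves the barrier, counted from the reactant at its lowest located minimum, by 0.8 kcal/mol, which counts as about the same. Then, going from the gas phase to the SMD (solvation model based on density) continuum model of toluene at B3LYP-D3(BJ)/def2-SVP, in electronic energy, moves the barrier, counted from the reactant at its lowest located minimum, by 0.5 kcal/mol, which counts as about the same.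

And the height of the climb itself? On the geometries optimised at B3LYP-D3(BJ)/def2-SVP, the saddle point's and those of the minima on both sides, the barrier in free energy (harmonic, 1 atm) above the minimum at the reactant end of the path in the gas phase comes to 12.4 kcal/mol at B3LYP-D3(BJ)/def2-SVP, 17.1 kcal/mol at M06-2X/6-311+G(d,p), 17.1 kcal/mol at M06-2X/def2-TZVP, 15.5 kcal/mol at PBE0-D3(BJ)/def2-SVP and 17.2 kcal/mol at ωB97M-V/def2-TZVP. The blind forecast of 24.0 kcal/mol for the barrier in free energy (harmonic, 1 atm) above the minimum at the reactant end of the path at ωB97M-V/def2-TZVP//B3LYP-D3(BJ)/def2-SVP in the gas phase came out 6.8 kcal/mol too high.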